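Two bonds change in the step `c1c(cccc1)C1CC[N:9](CC1)Cc1ccc([N+]([O-])=O)o1.C[CH2:6][Br:7]>>C[CH2:6][N@+:9]1(Cc2ccc([N+](=O)[O-])o2)CC[C@H](c2ccccc2)CC1.[Br-:7]`: N9-C6 forms and C6-Br7 breaks. The step is a displacement of halide from an alkyl halide by a tertiary amine.

The substrate holds a six-membered ring with one nitrogen, and a phenyl group stands on the ring carbon opposite that nitrogen. That nitrogen is N9. It has three carbon neighbours, and one of them is a methylene group that links it to a five-membered oxygen ring bearing a nitro group. In the bromoethane, C6 carries a methyl group, two hydrogens and Br7. In the product, N9 has four carbon neighbours and a formal positive charge, and Br7 stands alone as a bromide anion. The phenyl group, the nitro group and both rings are drawn unchanged on the two sides of the arrow.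

These drawings leave several matters open. What lengths do N9-C6 and C6-Br7 have at the saddle point? Which partner supplies electrons there? How large is the barrier?

The two outer pictures give the bond lengths to compare with. On the reactant side the calculation yields C6-Br7 of length 1.95 Å in the path's first minimum, and on the product side an N9-C6 distance of 1.52 Å at the product end of the path. The optimised transition state has N9-C6 at 1.97 Å and C6-Br7 at 2.58 Å at the saddle point.

What bonding do those two distances represent? Here Wiberg bond orders and charges were taken from GFN2-xTB. On that measure the saddle point has a bond order of 0.40 for N9-C6 at the saddle point and a bond order of 0.46 for C6-Br7.

The charges answer the question of the electrons: the substrate has given up charge at the transition state, and the bromoethane has taken up charge at the saddle point.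

That leaves the height of the step. Both geometries and energies stem from the neural network potential OrbMol v2. For the energy, gas-phase electronic energy is meant, counted from the separate molecules, save where noted. The calculation puts this step at a 27.5 kcal/mol barrier. The path was followed from a single starting conformer. The potential was fitted to ωB97M-V in def2-TZVPD.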